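`CC(=O)[N-:7]/[N+:8](C)=[N:1]/C1CC1.C[CH:6]=[CH2:9]>>CC(=O)[N:7]1[N:8](C)[N:1](C2CC2)[CH2:9][C@@H:6]1C`

`CC(=O)[N-:7]/[N+:8](C)=[N:1]/C(F)(F)F.C[CH:6]=[CH2:9]>>CC(=O)[N:7]1[N:8](C)[N:1](C(F)(F)F)[CH2:9][C@@H:6]1C`

Taken from left to right as drawn, each of the two reactions is a 1,3-dipolar cycloaddition of an azimine to an alkene.

Common to both reactions are the propene on the left-hand side and, in the azimine, the three nitrogens N7, N8 and N1. N7 carries the acetyl group and a formal negative charge, N8 carries a methyl group and a formal positive charge, and a double bond joins N8 to N1. In propene, C6 bears the methyl group and C9 is the terminal methylene carbon, joined to C6 by a double bond. On the right-hand side of each reaction stands one neutral molecule, a saturated five-membered ring of N7, N8, N1, C9 and C6. Two bonds form, N1-C9 and N7-C6, and neither exists on the left-hand side. N1-N8 drops to a single bond, C9-C6 drops to a single bond, and both formal charges are gone. The group that changes is a cyclopropyl ring in the cyclopropyl member and a trifluoromethyl group in the trifluoromethyl member. On both sides of each reaction it stands directly on N1, an atom whose bonds change: at the end of the azimine on the left-hand side, and on the ring nitrogen between N8 and C9 on the right-hand side.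

Reactants and products keep the structures optimised at B3LYP-D3(BJ)/def2-SVP, where their harmonic frequencies are computed as well; the reaction energies compared come from the single level B3LYP-D3(BJ)/def2-SVP, for the gas phase; for both members the reaction energy is taken between the separate, relaxed molecules of the two sides, right-hand side less left-hand side; two reaction energies within 1.0 kcal/mol of each other are too close to call; otherwise the more negative one is named as the lower; in the zero-point-corrected energy each molecule's electronic energy is raised by the zero-point energy of its harmonic vibrations.

The cyclopropyl member's reaction energy in electronic energy amounts to -49.3 kcal/mol, the trifluoromethyl member's to -45.9 kcal/mol, so that the cyclopropyl member lies 3.4 kcal/mol lower.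

In the zero-point-corrected energy, -44.4 kcal/mol is computed as the reaction energy of the cyclopropyl member, -41.0 kcal/mol as that of the trifluoromethyl member; the cyclopropyl member's reaction energy is the lower of the two, by 3.4 kcal/mol.

Subtracting the cyclopropyl member's reaction energy from the trifluoromethyl member's gives the energy of a formal exchange: the trifluoromethyl member's reaction forwards, the cyclopropyl member's backwards.

Between electronic energy and the zero-point-corrected energy the shifts in reaction energy are +4.9 kcal/mol for the cyclopropyl member, +4.9 kcal/mol for the trifluoromethyl member: the difference stays at +3.4 kcal/mol, the same to the tenth.

The count for this class covers 300 pairs built from 222 reactions: 0.2 kcal/mol is the median size of a difference's change, 4.7 kcal/mol that of a reaction energy's shift; in eight pairs out of ten the change is 0.4 kcal/mol or less; a lower member can be named in electronic energy in 235 pairs: in the zero-point-corrected energy the same member is lower in 228, the other in none, and the call is too close in 7; this pair is one of the pairs counted for the class.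

For a pair of the class that was not counted, the difference in the zero-point-corrected energy can be put equal to the one in electronic energy, a rule that is off by 0.4 kcal/mol or less eight times out of ten; in 228 of the 235 ranked pairs the lower member stays the same; single reaction energies are shifted at least twice as much, 4.7 kcal/mol against 0.2 kcal/mol in the median; what is measured is the change of the kind of energy, not the error of the harmonic treatment.

The rule holds exactly here: the difference is the same to the tenth at both settings; and the cyclopropyl member keeps the lower reaction energy from electronic energy to the zero-point-corrected energy.

How often such an estimate holds was counted on some computed cases of the class; for further cases it may hold less often.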